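In `C[C:7]#[N+:2][N-:6]/[CH:1]=[N:5]/c1ccccc1>>C[c:7]1[n:2][n:6][cH:1][n:5]1-c1ccccc1`, a methyl group sits on C7, a phenyl group sits on N5, and C1, the carbon between N6 and N5, carries one hydrogen. As drawn, from left to right, this step is a ring closure of an N-imidoyl nitrile imine to a 4H-1,2,4-triazole. The reactant `C[C:7]#[N+:2][N-:6]/[CH:1]=[N:5]/c1ccccc1` is an open chain through C7, N2, N6, C1 and N5. C7 is triply bonded to N2, which carries the formal positive charge; N6 carries the formal negative charge and is singly bonded to C1; and C1 is doubly bonded to N5. The chain thus ends in C7 on one side and in N5 on the other, and these are the two atoms that become bonded. The new bond is C7-N5, and it closes the chain on itself. C1-N5 drops to a single bond. N6-C1 rises to a double bond. C7-N2 drops to a double bond. The product `C[c:7]1[n:2][n:6][cH:1][n:5]1-c1ccccc1` is a five-membered ring with no formal charges, in which C7 bears the methyl group and is bonded to both N2 and N5, while N5 bears the phenyl group and is bonded to both C7 and C1. The two barriers told here count from the reactant at its lowest located minimum; in this class one molecule passes through the saddle point; all at B3LYP-D3(BJ)/def2-SVP, geometries and harmonic frequencies too, as an ideal gas at 298.15 K and 1 atm. The Gibbs free energy of activation is the electronic barrier plus the changes in zero-point energy and thermal enthalpy, plus the entropy term, which is minus the temperature times the change in entropy. This step has an electronic barrier of 6.0 kcal/mol; in free energy it stands at 6.4 kcal/mol: a correction of +0.4 kcal/mol. A lone molecule gives up neither its translation nor much of its rotation on the way up, so the entropy term stays small: +1.5 kcal/mol. +0.7 kcal/mol is the median correction over 33 of the class's steps, and +0.4 kcal/mol to +1.2 kcal/mol holds four in five of them; the step told here lies at the lower end of that range. With only the electronic barrier of a further step in hand: add 0.7 kcal/mol, keep 0.5 kcal/mol as margin; at least four of five counted steps lay inside. Here: 6.7 kcal/mol by the sum, 6.4 kcal/mol by the calculation: 0.3 kcal/mol apart, inside the margin.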